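Start at the reactant end of the path, with the two partners and every drawn bond as it stands in the starting materials. One partner is the nitrone `C=[N+]([O-])c1ccccc1`, the other the alkyne `C#COCC`. The step as drawn is `c1ccc([N+:8](=[CH2:3])[O-:7])cc1.CCO[C:6]#[CH:5]>>CCO[C:6]1=[CH:5][CH2:3][N:8](c2ccccc2)[O:7]1`. The step drawn here, read from left to right, is a 1,3-dipolar cycloaddition of a nitrone to an alkyne.

Read the nitrone first. N8 carries the phenyl ring, a double bond to the methylene carbon C3, and O7. N8 bears the formal positive charge and O7 the formal negative one. In the alkyne, C6 carries the ethoxy group through its oxygen, and C5 is the terminal carbon with its one hydrogen. The labels say what has to happen. C3 must bond to C5 and O7 must bond to C6, so two bonds form: C3-C5 and O7-C6. C3-N8 drops to a single bond. C5-C6 is a triple bond in the alkyne and a double bond in the product. The phenyl ring stays on N8 and the ethoxy group stays on C6. The product has a five-membered ring with nitrogen and oxygen next to each other, and both formal charges are gone.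

Anyone planning this step has a few things to ask. Throughout, unless the sentence names something else, read every energy as electronic energy at B3LYP-D3(BJ)/def2-SVP in the gas phase and every barrier as measured from the complex of the two partners. Bond orders are Wiberg bond orders in the IAO basis and charges are IAO charges.

How high is the climb from the complex to the transition state? The climb comes out as a barrier of 10.4 kcal/mol above the complex of the two partners, in electronic energy at B3LYP-D3(BJ)/def2-SVP in the gas phase. Beside it stands a barrier of 14.4 kcal/mol above the complex of the two partners, in electronic energy at ωB97M-V/def2-TZVP//B3LYP-D3(BJ)/def2-SVP in the gas phase. The reacting atoms at the transition state form a ring of five atoms. Where on the path does that transition state lie? The transition state comes at 29% of the stretch of the path in which the bonds change. And how far have the forming bonds come at that point? At the transition state the two forming bonds stand, on average, at 25% of their change in bond order; under 40% counts as early and over 60% as late, so it is early; the per cent of the stretch measures something else, the place on the way.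

Now look at C3-C5 and O7-C6: once 50% of the stretch of the path in which the bonds change lies behind, the electronic energy at B3LYP-D3(BJ)/def2-SVP in the gas phase has come to 2.0 kcal/mol above the complex of the two partners; C3-C5 measures 1.81 Å (bond order 0.72), O7-C6 measures 2.29 Å (0.35). Do these two bonds change together, or one after the other? Along the path C3-C5 changes before O7-C6. C3-C5 is half changed at 38% of the stretch of the path in which the bonds change, and O7-C6 is half changed at 65% of that stretch. The path runs in one stage.

Look once more at C3-C5 and O7-C6: once 100% of the stretch of the path in which the bonds change lies behind, the electronic energy at B3LYP-D3(BJ)/def2-SVP in the gas phase has come to 47.8 kcal/mol below the complex of the two partners; C3-C5 measures 1.52 Å (bond order 1.00), O7-C6 measures 1.49 Å (0.91). From the point at 100% of that stretch the energy has 6.9 kcal/mol yet to fall to the minimum at the product end of the path. The step as drawn has a reaction energy that comes to -54.7 kcal/mol between the minima at the two ends of the path, in electronic energy at B3LYP-D3(BJ)/def2-SVP in the gas phase.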